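I start with the drawing: `C=C/[CH:9]=[N+:7](/C)[O-:8].C[C:3]#[C:4]C1CCC1>>C=C[C@@H:9]1[N:7](C)[O:8][C:3](C)=[C:4]1C1CCC1`. C9 carries a vinyl group and one hydrogen. N7 carries a methyl group and the formal plus charge. O8 carries the formal minus charge. On the alkyne, C3 carries a methyl group and C4 carries a cyclobutyl ring. I read the changes next. Two bonds must form, C9-C4 and O8-C3. C9-N7 drops to a single bond. C4-C3 drops to a double bond. The new ring holds C9, N7, O8, C3 and C4. The vinyl group and the cyclobutyl ring stay intact as drawn. I commit to that reading.

The step drawn here, read from left to right, is a 1,3-dipolar cycloaddition of a nitrone to an alkyne.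

Before any number, I retell what a forecaster expected from these structures. The forecaster reasoned that the alkyne carried no withdrawing group. It reasoned that the frontier orbital gap to the nitrone would be wide. It thought that the cyclobutyl group on C4 would stand in the way of C9. The vinyl group on C9 should stabilise the dipole in the ground state. These features should raise the barrier above that of a simple nitrone and a terminal alkyne. The forecaster reasoned that the alkyne pi bond was weaker than an alkene pi bond. It expected a more exothermic step than the corresponding alkene addition. It judged that the weak nitrogen-oxygen bond would temper this only slightly.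

Now I need the height of the climb. Here the level is ωB97M-V/def2-TZVP//B3LYP-D3(BJ)/def2-SVP in the gas phase, energies are told in electronic energy and a barrier is measured from the separated molecules, save where something else is named. The calculation gives a 14.8 kcal/mol barrier above the separated molecules, in electronic energy at ωB97M-V/def2-TZVP//B3LYP-D3(BJ)/def2-SVP in the gas phase. On that height, the blind forecast of 19.0 kcal/mol for the barrier in electronic energy above the separated molecules at ωB97M-V/def2-TZVP//B3LYP-D3(BJ)/def2-SVP in the gas phase lies 4.2 kcal/mol over the calculated value.

I keep this saddle point and change what I count. Zero-point motion gives a 15.8 kcal/mol barrier above the separated molecules, in electronic energy with zero-point energy at ωB97M-V/def2-TZVP//B3LYP-D3(BJ)/def2-SVP in the gas phase. Next comes a 15.2 kcal/mol barrier above the separated molecules, in enthalpy at ωB97M-V/def2-TZVP//B3LYP-D3(BJ)/def2-SVP in the gas phase.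

The free energy of activation is the difference in Gibbs free energy between the saddle point and the starting molecules, the quantity that enters the rate constant. For that quantity I write down a 29.8 kcal/mol barrier above the separated molecules, in free energy (harmonic, 1 atm) at ωB97M-V/def2-TZVP//B3LYP-D3(BJ)/def2-SVP in the gas phase. The treatment of the low modes brings a 29.9 kcal/mol barrier above the separated molecules, in free energy (low modes after Grimme, 1 atm) at ωB97M-V/def2-TZVP//B3LYP-D3(BJ)/def2-SVP in the gas phase. The standard state brings a 27.9 kcal/mol barrier above the separated molecules, in free energy (harmonic, 1 M) at ωB97M-V/def2-TZVP//B3LYP-D3(BJ)/def2-SVP in the gas phase. With both changes I note a 28.0 kcal/mol barrier above the separated molecules, in free energy (low modes after Grimme, 1 M) at ωB97M-V/def2-TZVP//B3LYP-D3(BJ)/def2-SVP in the gas phase.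

Now I hold the structures fixed and change the method. Level after level on the same structures (the saddle point and the minima on both sides, from B3LYP-D3(BJ)/def2-SVP), the barrier in electronic energy above the separated molecules in the gas phase reads 11.1 kcal/mol at B3LYP-D3(BJ)/def2-SVP, 15.0 kcal/mol at M06-2X/6-311+G(d,p), 12.3 kcal/mol at M06-2X/6-31G(d) and 14.8 kcal/mol at ωB97M-V/def2-TZVP. Set against B3LYP-D3(BJ)/def2-SVP, M06-2X/6-311+G(d,p)//B3LYP-D3(BJ)/def2-SVP raises the barrier, counted from the separated molecules, by 3.9 kcal/mol; both barriers are in electronic energy in the gas phase. Set against B3LYP-D3(BJ)/def2-SVP, M06-2X/6-31G(d)//B3LYP-D3(BJ)/def2-SVP raises the barrier, counted from the separated molecules, by 1.2 kcal/mol; both barriers are in electronic energy in the gas phase.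

My last question is where the step leads. The step shows a -38.8 kcal/mol reaction energy between the minima at the two ends of the path, in electronic energy at ωB97M-V/def2-TZVP//B3LYP-D3(BJ)/def2-SVP in the gas phase. I also note a -32.4 kcal/mol reaction energy between the minima at the two ends of the path, in electronic energy at B3LYP-D3(BJ)/def2-SVP in the gas phase. I record a -45.0 kcal/mol reaction energy between the separate, relaxed molecules of the two sides, in electronic energy at ωB97M-V/def2-TZVP//B3LYP-D3(BJ)/def2-SVP in the gas phase. The blind forecast of -41.0 kcal/mol for the reaction energy in electronic energy between the separate, relaxed molecules of the two sides at ωB97M-V/def2-TZVP//B3LYP-D3(BJ)/def2-SVP in the gas phase lies 4.0 kcal/mol over the calculated value.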